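How high a barrier stands in front of the step we have on the board today? Let us write it out in full: `O(C[CH:1]=[CH2:4])c1[c:3]c(cc(O[C@H]2[C@@H]([C@H]([C@@H]([C@H](O2)CO)O)O)O)c1C(=O)CCc1ccc2c(cccc2)c1)C(C)C>>c1(cc(C(C)C)[c:3]2[C@@H:1](COc2c1C(=O)CCc1ccc2c(c1)cccc2)[CH2:4])O[C@H]1[C@@H]([C@@H](O)[C@H](O)[C@@H](CO)O1)O`. This is a five-membered ring closure by an aryl radical on an allyl group.

We read the left side slowly. C3 is the radical carbon of the benzene ring, and it carries no hydrogen. It sits between the ring carbon that bears the allyl group's oxygen and the ring carbon that bears the isopropyl group. Further round the ring we find a ketone chain with a naphthyl group on it, and a sugar bound through oxygen. In the allyl group, C1 is the inner alkene carbon, joined to the methylene on oxygen, and C4 is the terminal methylene.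

What has to change? One bond forms, C1-C3, and C4-C1 becomes single. In the product as drawn, the radical sits on C4, outside the new ring.

So we have two questions for the transition state. How far apart do C1 and C3 stand there? And how much has C4-C1 stretched? We begin on the left, where the alkene shows C4-C1 at 1.32 Å at the reactant end of the path. The transition state has C4-C1 measuring 1.34 Å at the saddle, alongside a C1-C3 distance of 2.34 Å in the transition state. On the right we read a C4-C1 distance of 1.48 Å at the path's end, alongside a C1-C3 distance of 1.52 Å at the path's product end.

Now for the energies: barriers count from the minimum on the reactant side, as gas-phase electronic energy. Both energies and geometries are those of OrbMol v2 (a neural network potential). Back to the question we opened with: the step faces a barrier of 1.9 kcal/mol. And the product, where does it lie? The computation yields a reaction energy of -34.8 kcal/mol between the two end minima. One starting conformer lies behind the barrier. The potential mimics ωB97M-V with def2-TZVPD.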